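Notes to self on the ring contraction `C[c:1]1[n:2][cH:6][n:5](C)[c:9]1C>>C[C:1]1(/[C:9](C)=[N:5]/C)[N:2]=[CH:6]1`. What the forecaster could see: the two drawn structures, the list of bonds that change, the level and medium, and the questions asked. What it could not see: any energy, any length, any bond order from the calculation.

Start with the structures. The reactant `C[c:1]1[n:2][cH:6][n:5](C)[c:9]1C` is a five-membered ring with two nitrogens and three methyl groups, sitting on C1, C9 and N5. The product `C/[N:5]=[C:9](\C)[C:1]1(C)[CH:6]=[N:2]1` has a three-membered ring made of C1, N2 and C6, and the C9 and N5 atoms now hang outside that ring on C1. To get there, C1-C6 forms and N5-C6 breaks. The reacting atoms C1, C6, N5 and C9 make a ring of four atoms at the transition state.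

Now the forecast. The forecaster reasoned that the step gives up the special stabilization of the five-membered ring and builds an unsaturated three-membered ring. It reasoned that both changes cost energy, so the transition state should look like the product. From that it expected a late saddle point, with the new carbon-carbon contact already pulled in and the breaking carbon-nitrogen bond clearly stretched. For C1-C6 the forecaster pictured two ring atoms that start apart across the ring and should end at a normal single bond, and it expected a value in between, on the long side of a bond. For N5-C6 the forecaster assumed a short ring bond at the start, and it expected a length that would read as broken in character though not separated. On the barrier, the forecaster argued that a migration of this kind across a flat ring should be disfavored by its orbitals. It thought the methyl groups would give no help to the reorganizing core. It concluded that the barrier should lie beyond thermal reach.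

Then the calculation, geometry before energy. The saddle point has 1.64 Å for C1-C6 and 1.62 Å for N5-C6 at the transition state. For reference, the breaking bond starts with N5-C6 at 1.37 Å at the reactant end of the path, and the new bond ends with C1-C6 at 1.46 Å at the product end of the path. Before any bond orders, a convention to remember: bond orders are Wiberg bond orders in the IAO basis and charges are IAO charges, at B3LYP-D3(BJ)/def2-SVP. The calculation gives a bond order of 0.60 for C1-C6 at the transition state and a bond order of 0.72 for N5-C6. Put as progress, C1-C6 has made 61% of its change in bond order, and N5-C6 has made 42% of its change in bond order. As for the pair, C1-C6 is further along than N5-C6 at the transition state. Averaged, the two forming and breaking bonds have made 52% of their change in bond order on average at the transition state. Along the path itself, the path runs in one stage.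

The other four bonds of the list also deserve a look at the saddle point. The calculation gives a bond order of 1.36 for C9-C1 at the transition state and a bond order of 1.27 for N5-C9. In the part that becomes the small ring it gives a bond order of 0.74 for C1-N2 and a bond order of 1.54 for C6-N2.

Charges next, for the two ends of the breaking bond. The calculation starts from N5 with a charge of -0.08 e at the reactant end of the path and C6 with a charge of 0.03 e. At the saddle point it finds N5 with a charge of -0.25 e at the transition state and C6 with a charge of 0.17 e.

Now the energies, and the convention for them: the level is ωB97M-V/def2-TZVP//B3LYP-D3(BJ)/def2-SVP in the gas phase and the energies are given in electronic energy, unless something else is named; a barrier is counted from the minimum at the reactant end of the path. The calculation gives a barrier of 104.2 kcal/mol in electronic energy above the minimum at the reactant end of the path at ωB97M-V/def2-TZVP//B3LYP-D3(BJ)/def2-SVP in the gas phase. Across the functionals, the same saddle point gives a barrier in electronic energy above the minimum at the reactant end of the path in the gas phase of 107.9 kcal/mol at B3LYP-D3(BJ)/def2-SVP, 104.6 kcal/mol at M06-2X/def2-TZVP and 104.2 kcal/mol at ωB97M-V/def2-TZVP. For the step as a whole it gives a reaction energy of 61.1 kcal/mol in electronic energy between the minima at the two ends of the path at ωB97M-V/def2-TZVP//B3LYP-D3(BJ)/def2-SVP in the gas phase.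

Verdicts, item by item. On the position of the saddle point: the blind forecast that the transition state would be late does not hold: the saddle point is central. On the forming bond: the blind forecast of 1.85 Å for C1-C6 at the transition state came out 0.21 Å too long. On the breaking bond: the forecast of 1.95 Å for N5-C6 came out 0.33 Å too long. On the barrier: the blind forecast of 70.0 kcal/mol for the barrier in electronic energy above the minimum at the reactant end of the path at ωB97M-V/def2-TZVP//B3LYP-D3(BJ)/def2-SVP in the gas phase came out 34.2 kcal/mol too low.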